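Let us put the step on the board and read it from left to right: `c1c2sc(Sc3c[c:7]c(cc3Cl)N(C(=O)N3CCN(C)CC3)C[CH:2]=[CH2:9])nc2ccc1>>C1N(C)CCN(C(=O)N2c3[c:7]([CH2:9][CH:2]C2)cc(c(Cl)c3)Sc2sc3c(n2)cccc3)C1`. One bond has to form, C9-C7, and nothing breaks as drawn. C9-C2 becomes single. As drawn, the step is a closure of a six-membered ring by an aryl radical at an allyl group.

Now the neighbours of the reacting atoms. C7 is the ring carbon with the unpaired electron, and it stands next to the ring carbon that bears the nitrogen. That nitrogen carries the allyl group, with C2 as its inner alkene carbon and C9 as its terminal methylene. It also carries a carbonyl group linked to the methylpiperazine ring. The chlorine and the sulfur bridge to the benzothiazole stand on two adjacent ring carbons. In the product the unpaired electron stands on C2, inside the new ring, and C9 is a ring methylene bonded to C7.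

How close do C7 and C9 stand at the saddle point, and how much has C9-C2 stretched there? The computed structure shows a C9-C7 distance of 2.35 Å in the transition state and C9-C2 at 1.34 Å at the saddle. Beside these we write C9-C2 at 1.32 Å at the path's reactant end, C9-C2 at 1.49 Å at the path's end and C9-C7 at 1.51 Å at the path's end.

How high is the climb to that structure, and where does the step finish in energy? From here on, energies are gas-phase free energy (low modes treated after Grimme, at 298 K and 1 atm), measured from the path's first minimum. A neural network potential named OrbMol v2 produced both energies and geometries. In the calculation the step has a 4.0 kcal/mol barrier. For the balance of the step we write down a reaction energy that comes to -39.9 kcal/mol between the minima at either end. The path was followed from a single starting conformer. The potential was built to copy ωB97M-V/def2-TZVPD.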